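What the forecaster had: the structures, the bonds that change, the level and the medium. What it lacked: every number from the calculation. These notes follow the same path, from the drawing to the computed saddle point.

The step as drawn: `CCC[CH-:9][S+:2](CC)[CH2:1][CH3:5]>>CCC[CH2:9][S:2]CC.[CH2:1]=[CH2:5]`

The step drawn here, read from left to right, is an alpha',beta elimination of a free sulfonium ylide over five centres, the ylide carbon taking the beta hydrogen, giving an alkene and a sulfide.

Reading the drawing: C9 carries the formal negative charge and is bonded directly to S2, which carries the formal positive charge. C9 also bears a propyl group. S2 bears two ethyl groups, and the one that reacts is C1-C5, with H5 on C5. Across the step, H5-C9 forms, H5-C5 breaks, C1-S2 breaks and C5-C1 rises to a double bond. That leaves the sulfide `CCCCSCC` and the alkene `C=C`.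

Now the forecast. The forecaster reasoned that a zwitterion with a carbanion next to a positive sulfur should collapse to neutral products. It expected a strongly downhill step. The forecaster concluded that such a step should have an early transition state. The forecaster judged that the strong driving force and the rigid but accessible cyclic arrangement should set the height of the barrier. The forecaster pictured the ylide carbon as a strong base pulling on a weakly acidic proton, and it expected a clear stretch of H5-C5 at the saddle. The forecaster assumed that C1-S2 would need the developing pi bond to push it off. It expected only a limited stretch of that bond beyond a normal single bond.

On to the calculation, starting at the hydrogen. How far has H5 moved away from C5 at the saddle? The optimised path starts with an H5-C5 distance of 1.10 Å at the reactant end of the path and comes to an H5-C5 distance of 1.23 Å at the transition state. The forecast of 1.35 Å for H5-C5 was 0.12 Å too long.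

And the sulfur end? Here the path starts with a C1-S2 distance of 1.87 Å at the reactant end of the path and comes to a C1-S2 distance of 2.35 Å at the transition state. The forecast of 2.15 Å for C1-S2 was 0.20 Å too short.

The forming bond still has some way to travel: the saddle has an H5-C9 distance of 1.69 Å, and the path finishes with an H5-C9 distance of 1.10 Å at the product end of the path.

Lengths alone leave the bonds hard to compare, so bond orders come next. For these and for the charges, charges are IAO charges and bond orders are Wiberg bond orders in the IAO basis, at B3LYP-D3(BJ)/def2-SVP. The saddle point carries H5-C9 with a bond order of 0.27 at the transition state, H5-C5 with a bond order of 0.68 and C1-S2 with a bond order of 0.42. Beside them comes C5-C1 with a bond order of 1.27.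

How far has each bond come? H5-C9 has made 28% of its change in bond order. H5-C5 has made 28% of its change in bond order. C1-S2 has made 50% of its change in bond order. On average the three forming and breaking bonds stand at 35% of their change in bond order. The blind forecast that the transition state would be early holds: this is an early transition state.

Sorting the bonds against each other: at the transition state, H5-C5 and H5-C9 are about equally far along. At the transition state, H5-C9 is less advanced than C1-S2. The saddle point also has an angle H5-C5-C1-S2 of 0° at the transition state.

What happens to the charges on the two atoms drawn with formal charges? The sulfur has a charge of 0.70 e on S2 at the reactant end of the path and then a charge of 0.43 e on S2 at the transition state. The ylide carbon has a charge of -0.64 e on C9 at the reactant end of the path and then a charge of -0.46 e on C9 at the transition state.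

Last comes the energy: how much is released overall, and how high is the climb? For these, the level is ωB97M-V/def2-TZVP//B3LYP-D3(BJ)/def2-SVP in the gas phase, the energies are given in electronic energy with zero-point energy and a barrier is counted from the minimum at the reactant end of the path, unless something else is named. The calculation gives a reaction energy of -30.8 kcal/mol in electronic energy with zero-point energy between the minima at the two ends of the path at ωB97M-V/def2-TZVP//B3LYP-D3(BJ)/def2-SVP in the gas phase. The climb comes out as a barrier of 15.8 kcal/mol in electronic energy with zero-point energy above the minimum at the reactant end of the path at ωB97M-V/def2-TZVP//B3LYP-D3(BJ)/def2-SVP in the gas phase. The blind forecast of 23.0 kcal/mol for the barrier in electronic energy with zero-point energy above the minimum at the reactant end of the path at ωB97M-V/def2-TZVP//B3LYP-D3(BJ)/def2-SVP in the gas phase was 7.2 kcal/mol too high.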